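`N#C[C:1]#[N+:7][O-:6].CO/[CH:4]=[CH:5]/[N+](=O)[O-]>>CO[C@@H:4]1[C:1](C#N)=[N:7][O:6][C@H:5]1[N+](=O)[O-]`

`N#C[C:1]#[N+:7][O-:6].CC(C)/[CH:4]=[CH:5]/[N+](=O)[O-]>>CC(C)[C@H:4]1[C:1](C#N)=[N:7][O:6][C@@H:5]1[N+](=O)[O-]`

Each of the two reactions drawn here, read from left to right, is a 1,3-dipolar cycloaddition of a nitrile oxide to an alkene.

Both reactions start from one and the same molecule, a nitrile oxide in which C1 carries a cyano group and is triply bonded to N7. N7 bears a formal positive charge and is bonded to O6, which bears a formal negative charge. The partner in each case is an alkene whose double bond joins C4 and C5, with a nitro group on C5. In the methoxy member and in the isopropyl member alike, two new bonds form: C1-C4 and O6-C5. No bond breaks as drawn. C1-N7 drops to a double bond, and C4-C5 drops to a single bond. The one group that is changed sits directly on C4, an atom that gains a bond. The methoxy member has a methoxy group there, attached through its oxygen, and the isopropyl member has an isopropyl group, attached through its central carbon. Each product is a ring of five atoms, running C1, N7, O6, C5, C4. The cyano group stays on C1, the nitro group on C5 and the changed group on C4. In each product, C4 and C5 are stereocentres, and each of them bears one hydrogen.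

Every barrier below is an electronic energy at B3LYP-D3(BJ)/def2-SVP; both media are asked on one set of geometries, optimised in the gas phase; gaps of 1.0 kcal/mol or less are left uncalled; a barrier means, for both members, the height above the separated molecules. In the gas phase the calculation gives 16.2 kcal/mol for the methoxy member and 10.1 kcal/mol for the isopropyl member: the isopropyl member has the lower one, by 6.1 kcal/mol. In a conductor-like polarizable continuum model of acetonitrile the barrier is 17.6 kcal/mol for the methoxy member and 11.1 kcal/mol for the isopropyl member; the isopropyl member's is the lower by 6.5 kcal/mol. Going from the gas phase to the conductor-like model of acetonitrile, the barrier of the methoxy member moves by +1.4 kcal/mol, that of the isopropyl member by +1.0 kcal/mol; taken as the isopropyl member's barrier less the methoxy member's, the gap is -6.1 kcal/mol in the gas phase and -6.5 kcal/mol in the conductor-like model of acetonitrile, a move of 0.4 kcal/mol. Taking the counted pairs of the class together, 781 pairs of 884 reactions, the same change of medium moves a barrier by 1.6 kcal/mol in the median and a pair's gap by 0.3 kcal/mol, sizes without sign; eight of ten gaps move by 0.7 kcal/mol or less; of the 445 pairs whose gap is called in the gas phase, the order is kept in the conductor-like model of acetonitrile by 388, turned round by 1 and too close to call for 56; the count holds this pair too. For a further pair of this class, the gap in the conductor-like model of acetonitrile is usually found within 0.7 kcal/mol of the gap in the gas phase; a single barrier is another matter: its median move, 1.6 kcal/mol, is at least twice the gap's, 0.3 kcal/mol; what is counted is how the change of medium carries through a pair, not the error of the continuum model. Here the gap moves by 0.4 kcal/mol and so lies within the 0.7 kcal/mol that eight of ten keep; the pair's order holds: the isopropyl member has the lower barrier in the gas phase and in the conductor-like model of acetonitrile.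

How often such an estimate holds was counted on some computed cases of the class; for further cases it may hold less often.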